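What lay before the forecaster was a pair of drawn molecules, the product, and the bonds that change. Energies, lengths and bond orders of the calculation were hidden from it. The reaction is `Cl[c:4]1o[cH:2][cH:6][cH:7]1.CNC(=O)[CH:5]=[CH2:9]>>CNC(=O)[C@@H:5]1[C@@:4]2(Cl)O[C@H:2]([CH:6]=[CH:7]2)[CH2:9]1`, and partner A is `Cl[c:4]1[cH:7][cH:6][cH:2]o1`, which bears C2, C4, C6 and C7, and partner B is `[CH2:9]=[CH:5]C(=O)NC`, which bears C5 and C9.

What do the structures alone say? Partner A is a five-membered ring with one oxygen, and C4 carries a chlorine. Partner B has a carbon-carbon double bond with the methylamide group on C5 and a methylene end at C9. C4-C5 forms and C2-C9 forms. In the product C5-C9, C4-C7 and C6-C2 drop to single bonds, and C7-C6 rises to a double bond. The sum of these changes is an oxygen-bridged bicycle.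

How high should the climb be? The forecaster reasoned that the ring of partner A must give up its cyclic stabilisation on the way to the product, and it reasoned that this cost would be paid up front. It expected the amide group to pull electron density from the alkene, so that partner B would accept what partner A donates. The forecaster thought that such additions give back only a limited amount of energy, and from that it guessed its barrier.

How long should the two new bonds be at the saddle point? The forecaster expected C2-C9 to be the shorter one, because in its reasoning that bond would join the two open and better paired atoms. C4-C5 was expected to stay longer, since it would join two substituted carbons with chlorine and amide near each other.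

Where on the path should the saddle point lie? The forecaster pictured it roughly midway, with both contacts expected to be beyond their final lengths yet already interacting.

Now the geometry of the calculation. The reacting atoms form a ring of six atoms at the saddle point, endo and with the amide carbonyl group s-cis to the C5-C9 double bond, and the optimised structure shows a C4-C5 distance of 2.26 Å at the transition state. For this contact, the forecast of 2.50 Å for C4-C5 was 0.24 Å too long. At the end of the path the same pair reaches a C4-C5 distance of 1.58 Å at the product end of the path.

The other contact comes next. The saddle point has a C2-C9 distance of 2.01 Å at the transition state. The forecast of 2.15 Å for C2-C9 was 0.14 Å too long, which counts as a hit. Side by side, C2-C9 at the transition state, 2.01 Å, is shorter than C4-C5, 2.26 Å. The motion across the saddle point has a single imaginary frequency of 535i cm-1, and of the stretching of the two forming bonds in the imaginary mode, C2-C9 makes up 66%.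

What does it cost to reach this shape? A convention is needed here: the level is PBE0-D3(BJ)/def2-TZVP//B3LYP-D3(BJ)/def2-SVP in the gas phase and the energies are given in electronic energy, unless something else is named; a barrier is counted from the separated molecules. Bending the molecules takes 22.1 kcal/mol of electronic energy to distort partner A into its transition-state shape at B3LYP-D3(BJ)/def2-SVP in the gas phase. The alkene side requires 11.0 kcal/mol of electronic energy to distort partner B into its transition-state shape at B3LYP-D3(BJ)/def2-SVP in the gas phase. Against these stands an electronic interaction energy of -20.8 kcal/mol between the two distorted partners at the transition state at B3LYP-D3(BJ)/def2-SVP in the gas phase.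

How does the barrier depend on the method? Single points on one set of structures answer that: on the geometries optimised at B3LYP-D3(BJ)/def2-SVP, the saddle point's and those of the minima on both sides, the barrier in electronic energy above the separated molecules in the gas phase comes to 12.2 kcal/mol at B3LYP-D3(BJ)/def2-SVP, 16.3 kcal/mol at ωB97M-V/def2-TZVP, 16.7 kcal/mol at ωB97X-D/6-311+G(d,p), 19.0 kcal/mol at ωB97X-D/def2-TZVP and 12.3 kcal/mol at PBE0-D3(BJ)/def2-TZVP. On the height of the climb, the blind forecast of 21.0 kcal/mol for the barrier in electronic energy above the separated molecules at PBE0-D3(BJ)/def2-TZVP//B3LYP-D3(BJ)/def2-SVP in the gas phase was 8.7 kcal/mol too high. The product side lies at a reaction energy in electronic energy between the separate, relaxed molecules of the two sides at PBE0-D3(BJ)/def2-TZVP//B3LYP-D3(BJ)/def2-SVP in the gas phase that comes to -19.9 kcal/mol.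

Does a surrounding medium matter? In the calculation, going from the gas phase to a conductor-like polarizable continuum model of acetonitrile at B3LYP-D3(BJ)/def2-SVP, in electronic energy, raises the barrier, counted from the separated molecules, by 1.5 kcal/mol. For the other medium, going from the gas phase to the SMD (solvation model based on density) continuum model of toluene at B3LYP-D3(BJ)/def2-SVP, in electronic energy, moves the barrier, counted from the separated molecules, by 0.6 kcal/mol, which counts as about the same.

How much charge passes between the molecules? Another convention applies: the bond orders are of Wiberg's kind, in the IAO basis and the charges are IAO charges, at B3LYP-D3(BJ)/def2-SVP. By this count, partner A has given up 0.11 e of charge at the transition state.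

How far have the bonds come at the saddle point? For the chlorine-bearing end, C4-C5 has covered 35% of the way to its product bond order at the transition state. At the open end, C2-C9 has covered 51% of the way to its product bond order. Within the ring of partner A the calculation finds a bond order of 1.56 for C7-C6, beside a bond order of 1.28 for C4-C7 and a bond order of 1.26 for C6-C2. The alkene of partner B keeps a bond order of 1.41 for C5-C9. As for the course, along the path the bonds change in one stage, and on average the two forming bonds stand at 43% of their change in bond order at the transition state. Regarding the place of the saddle point on the path, the blind forecast that the transition state would be central holds: this is a central transition state.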